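Given `c1ccc([N+:9](=[CH2:3])[O-:4])cc1.COC[C:6]#[C:8]C>>COC[C:6]1=[C:8](C)[O:4][N:9](c2ccccc2)[CH2:3]1`, how high is the barrier of this step, how long are its forming bonds at the transition state, and where along the path does that transition state lie?

To the forecaster only the structures, the bonds that change, the level and the medium were visible, with no number of the calculation in view. The drawing itself settles a good deal. N9 carries the phenyl ring and a formal positive charge, O4 carries a formal negative charge, and C3 is an unsubstituted methylene end joined to N9 by a double bond. As drawn, from left to right, this step is a 1,3-dipolar cycloaddition of a nitrone to an alkyne. Partner A is `[CH2:3]=[N+:9]([O-:4])c1ccccc1`, which bears C3, O4 and N9, and partner B is `C[C:8]#[C:6]COC`, which bears C6 and C8. In partner B, C6 bears the methoxymethyl group and C8 bears the methyl group. C3-C6 and O4-C8 form, C3-N9 drops to a single bond, and the triple bond between C6 and C8 becomes a double bond. The product ring holds five atoms: C3, C6, C8, O4 and N9.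

The forecaster mistook the unsubstituted carbon C3 for the more nucleophilic end of the dipole, which in a nitrone is the oxygen. It reasoned that the ether oxygen of the methoxymethyl group should make C6 the better electrophilic partner for C3, which is probably also mistaken, as such a group tends to make the far carbon, C8, the more electrophilic one. The forecaster expected the O4-C8 bond to lag, since on those premises O4 would be the less nucleophilic end and C8 the less electrophilic carbon. From this the forecaster expected C3-C6 to be shorter than O4-C8 at the transition state. The forecaster judged that an alkyne with no activating group should be a reluctant partner for the dipole. It reasoned that the phenyl group on N9 should also spread the dipole somewhat, and that these two points should raise the barrier. The forecaster reasoned that turning a triple bond into a ring with one double bond should release much energy. It expected an early transition state from this, with both forming bonds still long.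

Now to the calculation, and to the height of the step. Unless something else is named, barriers are counted from the separated molecules and given in electronic energy, in the gas phase, at ωB97M-V/def2-TZVP//B3LYP-D3(BJ)/def2-SVP. The path has a single stage. The calculation gives a 9.6 kcal/mol barrier at ωB97M-V/def2-TZVP//B3LYP-D3(BJ)/def2-SVP in the gas phase, in electronic energy, above the separated molecules. The blind forecast of 19.0 kcal/mol for the barrier in electronic energy above the separated molecules at ωB97M-V/def2-TZVP//B3LYP-D3(BJ)/def2-SVP in the gas phase turned out 9.4 kcal/mol too high. For the step as a whole, the energy balance is a -55.7 kcal/mol reaction energy at ωB97M-V/def2-TZVP//B3LYP-D3(BJ)/def2-SVP in the gas phase, in electronic energy, between the separate, relaxed molecules of the two sides. Turning to the frontier orbitals of the two partners, the gap from the HOMO of partner A to the LUMO of partner B at B3LYP-D3(BJ)/def2-SVP, 7.0 eV, is larger than the gap from the HOMO of partner B to the LUMO of partner A at B3LYP-D3(BJ)/def2-SVP, 5.4 eV.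

The geometry of the saddle point comes next. The optimised structure has C3-C6 at 2.20 Å at the transition state. The forecast of 2.18 Å for C3-C6 turned out 0.02 Å too short, which counts as a hit. The second new bond appears in the same structure, with O4-C8 at 2.22 Å. The forecast of 2.30 Å for O4-C8 turned out 0.08 Å too long, which counts as a hit. In the finished ring the computed values are C3-C6 at 1.51 Å at the product end of the path and O4-C8 at 1.37 Å.

What remains is how far the bonding has moved at the saddle point. By bond order is meant the Wiberg bond order in the IAO basis, by charge the IAO charge, at B3LYP-D3(BJ)/def2-SVP. The new bonds appear as C3-C6 with a bond order of 0.32 at the transition state and O4-C8 with a bond order of 0.25. In the bonds of the old frame, the computed structure has C3-N9 with a bond order of 1.38, C6-C8 with a bond order of 2.44 and N9-O4 with a bond order of 1.23. C3-C6 has made 32% of its change in bond order, and O4-C8 has made 24% of its change in bond order. The two forming bonds have made 28% of their change in bond order on average, and the structure has a synchronicity of 0.86 at the transition state. On the position of the saddle point along the path, the blind forecast that the transition state would be early holds: the transition state is early.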